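Which number should I quote as the barrier of this step?

Look first at the drawing: `C[C@@]1(C=O)C[C@:7]2(c3ccc(C#N)cc3)[N:9]=[N:1][C@H:4]1[N:6]=[N:8]2>>C[C@@]1(C=O)C[C:7](c2ccc(C#N)cc2)=[N:9][N:1]=[CH:4]1.[N:6]#[N:8]`. C7 bears a phenyl ring with a para cyano group, and it is bonded to N8, N9 and a methylene carbon. C4 bears one hydrogen, and it is bonded to N1, N6 and the quaternary carbon that carries a methyl group and an aldehyde group. N1 and N9 form one double-bonded bridge between C7 and C4, and N6 and N8 form the other. C7-N8 and N6-C4 break, so N6 and N8 leave as dinitrogen. C7-N9 rises to a double bond, C4-N1 rises to a double bond, and N1-N9 drops to a single bond. A six-membered ring is left.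

As drawn, from left to right, this step is a retro-Diels-Alder loss of dinitrogen from the bridged adduct of an azine and an alkene or allene.

From these structures one would expect a step that runs easily. The forecaster reasoned that the strong triple bond of dinitrogen would give a large driving force and a low barrier. It argued that the pyramidal bridgeheads should relax already at the transition state. It expected the aryl group on C7 to conjugate with the developing double bond. The forecaster judged that a triple bond and a conjugated azine should release a great deal of energy when they replace the two bridges.

For the energies, the level is ωB97M-V/def2-TZVP//B3LYP-D3(BJ)/def2-SVP in the gas phase, the energies are given in electronic energy and a barrier is counted from the reactant at its lowest located minimum, unless something else is named. The calculation gives the step an 11.9 kcal/mol barrier above the reactant at its lowest located minimum, in electronic energy at ωB97M-V/def2-TZVP//B3LYP-D3(BJ)/def2-SVP in the gas phase. On the height of the climb, the blind forecast of 15.0 kcal/mol for the barrier in electronic energy above the reactant at its lowest located minimum at ωB97M-V/def2-TZVP//B3LYP-D3(BJ)/def2-SVP in the gas phase proved 3.1 kcal/mol too high.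

Now go through the other kinds of energy, one at a time. Zero-point energy comes in with a 10.3 kcal/mol barrier above the reactant at its lowest located minimum, in electronic energy with zero-point energy at ωB97M-V/def2-TZVP//B3LYP-D3(BJ)/def2-SVP in the gas phase. Enthalpy then shows a 10.5 kcal/mol barrier above the reactant at its lowest located minimum, in enthalpy at ωB97M-V/def2-TZVP//B3LYP-D3(BJ)/def2-SVP in the gas phase. The harmonic treatment of free energy has a 9.8 kcal/mol barrier above the reactant at its lowest located minimum, in free energy (harmonic, 1 atm) at ωB97M-V/def2-TZVP//B3LYP-D3(BJ)/def2-SVP in the gas phase. Its other standard state has a 9.8 kcal/mol barrier above the reactant at its lowest located minimum, in free energy (harmonic, 1 M) at ωB97M-V/def2-TZVP//B3LYP-D3(BJ)/def2-SVP in the gas phase.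

The treatment of low modes after Grimme places each vibration's entropy between that of a harmonic oscillator and that of a free rotor, the softer the vibration the closer to the rotor, while zero-point energy and enthalpy stay harmonic. That treatment yields a 10.0 kcal/mol barrier above the reactant at its lowest located minimum, in free energy (low modes after Grimme, 1 atm) at ωB97M-V/def2-TZVP//B3LYP-D3(BJ)/def2-SVP in the gas phase. Its counterpart in the other standard state is a 10.0 kcal/mol barrier above the reactant at its lowest located minimum, in free energy (low modes after Grimme, 1 M) at ωB97M-V/def2-TZVP//B3LYP-D3(BJ)/def2-SVP in the gas phase.

So you quote a number together with its kind of energy. Last comes where the step leads.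

The path has a reaction energy of -40.7 kcal/mol between the minima at the two ends of the path, in electronic energy at ωB97M-V/def2-TZVP//B3LYP-D3(BJ)/def2-SVP in the gas phase.

The geometry method has a reaction energy of -39.2 kcal/mol between the minima at the two ends of the path, in electronic energy at B3LYP-D3(BJ)/def2-SVP in the gas phase.

The two sides have a reaction energy of -38.6 kcal/mol between the separate, relaxed molecules of the two sides, in electronic energy at ωB97M-V/def2-TZVP//B3LYP-D3(BJ)/def2-SVP in the gas phase.

The blind forecast of -56.0 kcal/mol for the reaction energy in electronic energy between the separate, relaxed molecules of the two sides at ωB97M-V/def2-TZVP//B3LYP-D3(BJ)/def2-SVP in the gas phase proved 17.4 kcal/mol too low.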